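Which bonds change in the step `C/[N:1]=[CH:9]\C.C[N:2](C)[C:8]#N>>C[N:1]([C:8]#N)[C@H:9](C)[N:2](C)C`, and what barrier does the calculation put on it? Two bonds have to form, N2-C9 and C8-N1; one has to break, N2-C8; and C9-N1 drops to a single bond. The steps of its class are taken from two public data sets and computed anew: those in which the same pattern of bonds between the same elements forms, breaks and changes in order. One reactant, `C/[CH:9]=[N:1]\C`, is an imine. Its double bond joins N1 to C9; N1 carries one methyl group, and C9 carries one methyl group and one hydrogen. The other reactant, `C[N:2](C)[C:8]#N`, is a cyanamide. N2 carries two methyl groups and is bonded to C8, the carbon of the cyano group, and C8 is triple-bonded to a nitrogen that has no label. That triple bond is drawn the same on both sides of the reaction, as are the methyl groups and the hydrogen on C9. No molecule in the reaction has a ring as drawn, and none bears a formal charge. Two molecules become one, and no atom is lost. Each new bond joins an atom of the imine to an atom of the cyanamide: N2 goes to C9, and C8 goes to N1. At the saddle point the reacting atoms N1, C9, N2 and C8 form a ring of four atoms. In the product, `C[C@H:9]([N:2](C)C)[N:1](C)[C:8]#N`, the cyano group stands on N1, beside its methyl group and C9. The dimethylamino nitrogen N2 stands on C9, which also bears N1, a methyl group and a hydrogen. These four different neighbours make C9 a stereocentre, drawn as one of its two mirror forms. Geometries from B3LYP-D3(BJ)/def2-SVP; on them electronic energies in the gas phase, barriers from the separated molecules. This step's barrier reads 48.8 kcal/mol at M06-2X/def2-TZVP and 47.9 kcal/mol at ωB97M-V/def2-TZVP, a move by -0.9 kcal/mol. Its class, 106 steps computed alike, has a median of -0.8 kcal/mol for that change, with eight of ten from -1.7 kcal/mol to 0.0 kcal/mol: this step lies inside that span. In eight of ten or more of these steps the class's median, added to the barrier at M06-2X/def2-TZVP, gave the barrier at ωB97M-V/def2-TZVP to within 0.9 kcal/mol: on a next step of the class computed alike allow for that much. For this step too the sum came within the allowance: 48.0 kcal/mol, 0.1 kcal/mol from its barrier at ωB97M-V/def2-TZVP; without the median added the miss is 0.9 kcal/mol; this step is itself among the 106 steps counted.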